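4-pyridyl member: `O=[C:3]([N:5]=[N+:8]=[N-:9])[C:1]1(c2ccncc2)CCC1>>[N:9]#[N:8].O=[C:3]=[N:5][C:1]1(c2ccncc2)CCC1`

1,3-dioxolan-2-yl member: `O=[C:3]([N:5]=[N+:8]=[N-:9])[C:1]1(C2OCCO2)CCC1>>[N:9]#[N:8].O=[C:3]=[N:5][C:1]1(C2OCCO2)CCC1`

One class holds both reactions shown: taken from left to right as drawn, either one is a Curtius rearrangement.

Same in both reactions: the left-hand side is one molecule, the right-hand side two, and the bonds change among the atoms C1, C3, N5, N8 and N9. Left-hand side: C1 belongs to a four-membered carbon ring and carries the carbonyl carbon C3; C3 carries the azide chain N5, N8, N9, with a formal plus on N8 and a formal minus on N9. Right-hand side: N8 and N9 make up a separate molecule of dinitrogen, and the other product is an isocyanate, with N5 on C1 and C3 between N5 and the oxygen. The formal charges are gone there.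

Bond changes, for both members alike: C1-N5 forms, C1-C3 breaks and N5-N8 breaks. C3-N5 rises to a double bond, and N8-N9 rises to a triple bond.

The one changed group is the other substituent on C1. In the 4-pyridyl member it is a six-membered ring with one nitrogen, joined through the carbon opposite that nitrogen. In the 1,3-dioxolan-2-yl member it is a five-membered ring with two oxygens, joined through the carbon between them. On both sides of each reaction that group sits directly on C1, an atom whose bonds change. Its neighbour along the reacting chain is C3 on the left-hand side and N5 on the right-hand side.

The reaction energies compared come from the single level B3LYP-D3(BJ)/def2-SVP, for the gas phase; lower means further towards the negative; at 1.0 kcal/mol or less apart, two reaction energies are too close to call; the same structures, optimised at B3LYP-D3(BJ)/def2-SVP, are used for both kinds of energy, and the harmonic frequencies come from that level; both reaction energies are defined alike: the difference between the separate, relaxed molecules of the two sides, with the left-hand side subtracted; free energy is meant at 298.15 K, with each molecule as an ideal gas at 1 atm; one molecule ends as two in both reactions: translation and rotation are gained at the cost of vibration, a gain of entropy that the free energy counts and the electronic energy does not.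

In electronic energy the reaction energy of the 4-pyridyl member is -43.5 kcal/mol and that of the 1,3-dioxolan-2-yl member -48.7 kcal/mol: the 1,3-dioxolan-2-yl member is lower in reaction energy by 5.2 kcal/mol.

In free energy, -56.4 kcal/mol is computed as the reaction energy of the 4-pyridyl member, -61.1 kcal/mol as that of the 1,3-dioxolan-2-yl member; the two differ by 4.7 kcal/mol, with the 1,3-dioxolan-2-yl member the lower.

The 1,3-dioxolan-2-yl member's reaction energy less the 4-pyridyl member's equals the energy of an exchange on paper, in which the 1,3-dioxolan-2-yl member's reaction runs forwards and the 4-pyridyl member's backwards.

On going from electronic energy to free energy the reaction energy of the 4-pyridyl member shifts by -12.9 kcal/mol, the one of the 1,3-dioxolan-2-yl member by -12.4 kcal/mol: the difference goes from -5.2 kcal/mol to -4.7 kcal/mol, a change of 0.5 kcal/mol.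

From 203 reactions of this class 297 pairs were formed and counted: signs aside, the median is 12.7 kcal/mol for a reaction energy's shift and 0.4 kcal/mol for a difference's change, and 0.8 kcal/mol bounds the change in eight pairs out of ten; for the 148 pairs that can be ranked in electronic energy, the ranking in free energy is the same in 126, reversed in none and too close to call in 22; this pair is part of that count.

If a further pair from the class is to be judged, no correction is applied: the difference in electronic energy is taken over in free energy, and eight times out of ten that misses by 0.8 kcal/mol or less; of the 148 ranked pairs the ranking survives in 126; for a single reaction energy the median shift is 12.7 kcal/mol, two times the difference's 0.4 kcal/mol or more; the counts compare one setting with the other and give no verdict on the harmonic treatment.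

The rule, applied to this pair, misses by 0.5 kcal/mol, within the 0.8 kcal/mol allowed; the ranking is the same both times: the 1,3-dioxolan-2-yl member lies lower in electronic energy and in free energy.

How often such an estimate holds was counted on some computed cases of the class; for further cases it may hold less often.

For steps of this kind the more reliable ωB97M-V/def2-TZVP puts the electronic reaction energy about 9 kcal/mol lower than B3LYP-D3(BJ)/def2-SVP does.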